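The bonds to make and break can be read off this drawing: `CC(=O)[N-:9]/[N+:3](C)=[N:5]/C(F)F.Cl[C:6]#[CH:1]>>CC(=O)[N:9]1[N:3](C)[N:5](C(F)F)[C:6](Cl)=[CH:1]1`. The step drawn here, read from left to right, is a 1,3-dipolar cycloaddition of an azimine to an alkyne. N5-C6 and N9-C1 are the two new bonds, and each joins an end of the azimine to an end of the alkyne. No bond is drawn as breaking outright: N5-N3 drops to a single bond, and C6-C1, a triple bond in the alkyne, is a double bond in the product. The azimine is a chain of three nitrogens. N9, at one end, carries the acetyl group and the formal negative charge. N3, in the middle, carries a methyl group and the formal positive charge, and N5, at the other end, carries the difluoromethyl group. The alkyne is chloroacetylene: C6 bears the chlorine and C1 bears the hydrogen. The product is a neutral five-membered ring with no formal charges, made up of N9, N3, N5, C6 and C1, three nitrogens in a row closed by two carbons. The structures are the gas-phase ones throughout, and a solvent model is laid on them in single-point calculations; one level serves throughout, B3LYP-D3(BJ)/def2-SVP, and the energies are electronic; a barrier is counted from the separated molecules. For this step a barrier of 8.2 kcal/mol in the gas phase stands beside one of 10.5 kcal/mol in a conductor-like polarizable continuum model of acetonitrile; the shift with the change of medium is +2.3 kcal/mol. Looking at all 406 counted steps of this class, the shift of the barrier has +3.6 kcal/mol as its median and +1.4 kcal/mol to +5.9 kcal/mol as the span of eight in ten; this step, itself counted, lies within that span. When a further step of the class is taken up, to get the barrier in the conductor-like model of acetonitrile, add 3.6 kcal/mol to the one in the gas phase; the margin that goes with the estimate is 2.3 kcal/mol, the span's greatest distance from the median; the margin is on the shift alone, not on how true the continuum model is; at 2.3 kcal/mol the margin is over half of the median's 3.6 kcal/mol: the rule says which way the barrier shifts rather than how far. On the present step 8.2 kcal/mol plus 3.6 kcal/mol comes out at 11.8 kcal/mol; in the conductor-like model of acetonitrile the calculation finds 10.5 kcal/mol, a distance of 1.3 kcal/mol, inside the margin; had nothing been added, 2.3 kcal/mol would lie between the two.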